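`O=[N+]([O-])c1ccc(-[c:1]2[o:3][c:6](=O)[s:5][n:9]2)cc1`

C1-O3 and S5-C6: which of these two bonds have to be made, and which broken? Look at the reaction as drawn, `O=[N+]([O-])c1ccc(-[c:1]2[o:3][c:6](=O)[s:5][n:9]2)cc1>>O=[C:6]=[O:3].O=[N+]([O-])c1ccc([C:1]#[N+:9][S-:5])cc1`. As drawn, from left to right, this step is a loss of carbon dioxide from a 1,3,4-oxathiazol-2-one to a nitrile sulfide. You will find both bonds broken on the right-hand side, and you will find no bond there between two atoms that were apart on the left. What stands on the left? One molecule, `O=[c:6]1[o:3][c:1](-c2ccc([N+](=O)[O-])cc2)[n:9][s:5]1`: a five-membered ring of C1, O3, C6, S5 and N9, with a para-nitrophenyl group on C1 and a carbonyl oxygen outside the ring on C6. What stands on the right? Two molecules: carbon dioxide, `O=[C:6]=[O:3]`, and the nitrile sulfide `O=[N+]([O-])c1ccc([C:1]#[N+:9][S-:5])cc1`. Now follow the two cuts. They share out the five ring atoms: C6 and O3 go to one molecule, and C1, N9 and S5 go to the other. Which fragment takes the para-nitrophenyl group? The one with C1. What becomes of C6? It has parted from sulfur and carries two oxygens, O3 and the carbonyl oxygen, and C6-O3 rises to a double bond. And C1-N9? Drawn as a double bond in the ring, it is a triple bond on the product side. N9 there carries a formal positive charge, and S5 carries a formal negative charge. The two reaction energies told here are taken between the separate, relaxed molecules of the two sides, as the product side's energy less the reactant side's; everything here is at B3LYP-D3(BJ)/def2-SVP in the gas phase, the geometries and harmonic frequencies too; in this class one molecule becomes two; free energies are for ideal gases at 298.15 K, each species at 1 atm. A correction of -13.7 kcal/mol leads from this step's reaction energy of 14.5 kcal/mol in electronic energy to 0.8 kcal/mol in free energy. -12.4 kcal/mol is the entropy term by itself: splitting one molecule into two trades vibration for translation and rotation; the rest of the correction, -1.3 kcal/mol, is zero-point energy and thermal enthalpy. Whatever the class, over 8,144 computed steps in which one molecule becomes two, the largest with 24 non-hydrogen atoms, the middle one of the corrections is -15.1 kcal/mol; four in five stay between -17.1 kcal/mol and -13.3 kcal/mol; for a similar step of a class not counted here: take 15.1 kcal/mol off its electronic reaction energy; margin 2.0 kcal/mol. The margin is too narrow for some kinds of splitting, though, which take off about 18 kcal/mol. For the 261 steps counted in this class alone the correction has a median of -14.0 kcal/mol and spans -14.4 kcal/mol to -13.8 kcal/mol in four cases of five; this step lies over that range. With the class known, take 14.0 kcal/mol off a further step's electronic reaction energy to get the one in free energy, with a margin of 0.4 kcal/mol, as far as that range reaches from the median; it is the correction's spread that the margin measures: how accurate the reaction energy is at this level is another matter. The coarser rule, worked on this step, gives -0.6 kcal/mol where the calculation has 0.8 kcal/mol: 1.4 kcal/mol apart, inside the coarser rule's margin of 2.0 kcal/mol. Worked with the class's median, 14.5 kcal/mol less 14.0 kcal/mol comes to 0.5 kcal/mol, 0.3 kcal/mol from the computed 0.8 kcal/mol, inside the class's margin of 0.4 kcal/mol; here the class's rule comes nearer; since the class's margin is the longer side of the class's range, a step beyond the end nearer the median can still lie inside that margin.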